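In `FC(F)(F)C[C@@:5]1([Cl:7])[N:3]=[N:1]1>>FC(F)(F)C[C:5][Cl:7].[N:3]#[N:1]`, two bonds have to be broken, C5-N3 and C5-N1, both at the same carbon, while N3-N1 remains the link between the two nitrogen atoms. The step drawn here, read from left to right, is a loss of dinitrogen from a diazirine to a carbene.

The reactant, `FC(F)(F)C[C:5]1([Cl:7])[N:3]=[N:1]1`, contains a three-membered ring made up of C5, N3 and N1. Inside this ring, N3 and N1 are joined by a double bond, and each nitrogen has C5 as its one other neighbour. Neither nitrogen carries a hydrogen or a substituent. C5 is the saturated ring atom and has four bonds: to N3, to N1, to Cl7 and to a methylene carbon. This methylene carbon in turn carries a trifluoromethyl group, which makes the chain on C5 a trifluoroethyl group. C5 itself bears no hydrogen, and the drawing places no formal charge on any atom. The bond C5-Cl7 is drawn as a single bond on both sides of the arrow. The bonds of the trifluoroethyl chain appear unchanged on both sides as well. Once C5-N3 and C5-N1 are broken, the three-membered ring is gone. N3 and N1 leave as one molecule, `[N:3]#[N:1]`, in which N3-N1 is drawn as a triple bond. The organic product is `FC(F)(F)C[C:5][Cl:7]`, where C5 now bears two substituents, Cl7 and the methylene carbon of the chain.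

Geometries from B3LYP-D3(BJ)/def2-SVP; on them electronic energies in the gas phase, barriers from the reactant at its lowest located minimum. -2.2 kcal/mol: by so much this step's barrier moves from M06-2X/def2-TZVP, 37.7 kcal/mol, to ωB97M-V/def2-TZVP, 35.5 kcal/mol. The 53 steps of its class computed alike show -2.1 kcal/mol in the median for that change, eight of ten between -2.4 kcal/mol and -1.8 kcal/mol: this step lies inside that span. Add the class's median to a barrier at M06-2X/def2-TZVP: in eight of ten or more of these steps the sum lay within 0.3 kcal/mol of the barrier at ωB97M-V/def2-TZVP; on a next step of the class allow for as much. For this step the sum is 35.6 kcal/mol and the barrier at ωB97M-V/def2-TZVP 35.5 kcal/mol: 0.1 kcal/mol apart, within the allowance; with nothing added the two barriers lie 2.2 kcal/mol apart; this step is one of the 53 steps counted.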